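Student: When a paper quotes a barrier for this cycloaddition, how far does the number depend on the level it was obtained at?

Tutor: Let us start from the two molecules as drawn. The first is `CC(=O)O[C:6]([CH:1]=[CH2:4])=[CH2:2]`. Its four reacting carbons run C4, C1, C6, C2, with a methylene group at each end, C4 and C2. The acetoxy group sits on C6, an inner carbon of that chain, bound through its oxygen; C1 carries only a hydrogen. The second molecule is `N#C[C:7]#[C:9]C#N`, in which the triple bond C7-C9 carries a cyano group on each of its two carbons.

The product is `CC(=O)O[C:6]1=[CH:1][CH2:4][C:7](C#N)=[C:9](C#N)[CH2:2]1`. Reading from one side to the other, C4-C7 forms and C2-C9 forms, so a ring closes. Inside the chain, C4-C1 drops to a single bond and C6-C2 drops to a single bond, while C1-C6 rises to a double bond. The triple bond C7-C9 is drawn as a double bond in the product and keeps both cyano groups. At the saddle point the reacting atoms form a ring of six atoms.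

The geometries of the saddle point and of the minima on both sides were optimised at B3LYP-D3(BJ)/def2-SVP in the gas phase; the other two levels are single points on those geometries. What does each of these two levels do to the barrier, and how high is the barrier at each of the three?

A convention comes before any energy: barriers are counted from the separated molecules; unless something else is named they are given in electronic energy, in the gas phase, at B3LYP-D3(BJ)/def2-SVP.

Now the shifts. For the first of the two single-point levels, going from B3LYP-D3(BJ)/def2-SVP to M06-2X/6-31G(d)//B3LYP-D3(BJ)/def2-SVP, in electronic energy in the gas phase, raises the barrier, counted from the separated molecules, by 1.8 kcal/mol. For the second one, going from B3LYP-D3(BJ)/def2-SVP to M06-2X/6-311+G(d,p)//B3LYP-D3(BJ)/def2-SVP, in electronic energy in the gas phase, raises the barrier, counted from the separated molecules, by 2.8 kcal/mol.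

Then the barriers themselves. At the geometry's own level the calculation gives a barrier of 11.0 kcal/mol in electronic energy above the separated molecules at B3LYP-D3(BJ)/def2-SVP in the gas phase. The first single point yields a barrier of 12.9 kcal/mol in electronic energy above the separated molecules at M06-2X/6-31G(d)//B3LYP-D3(BJ)/def2-SVP in the gas phase. The second single point comes out as a barrier of 13.8 kcal/mol in electronic energy above the separated molecules at M06-2X/6-311+G(d,p)//B3LYP-D3(BJ)/def2-SVP in the gas phase.

The reaction energies remain, in the same order of levels. From the optimised structures one obtains a reaction energy in electronic energy between the separate, relaxed molecules of the two sides at B3LYP-D3(BJ)/def2-SVP in the gas phase that comes to -67.7 kcal/mol. Next stands a reaction energy in electronic energy between the separate, relaxed molecules of the two sides at M06-2X/6-31G(d)//B3LYP-D3(BJ)/def2-SVP in the gas phase that comes to -73.5 kcal/mol. The remaining level has a reaction energy in electronic energy between the separate, relaxed molecules of the two sides at M06-2X/6-311+G(d,p)//B3LYP-D3(BJ)/def2-SVP in the gas phase that comes to -69.7 kcal/mol.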